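`Fc1ccccc1[C:4]#[N+:9][S-:5].COC[C:7]#[CH:6]>>COC[c:7]1[s:5][n:9][c:4](-c2ccccc2F)[cH:6]1`

`Fc1ccccc1[C:4]#[N+:9][S-:5].CC[C:7]#[CH:6]>>CC[c:7]1[s:5][n:9][c:4](-c2ccccc2F)[cH:6]1`

The two reactions drawn here belong to one class: read from left to right, each is a 1,3-dipolar cycloaddition of a nitrile sulfide to an alkyne.

What stays the same in the methoxymethyl member and the ethyl member is the nitrile sulfide. It is a chain of three atoms: C4 is triple-bonded to N9 as drawn, and N9 is bonded to S5, with a formal plus charge on N9 and a formal minus charge on S5. C4 also carries a phenyl ring with a fluorine on the ring carbon beside the point of attachment. The partner in each member is a terminal alkyne, with C6 as the carbon that bears hydrogen and C7 as the inner carbon of the triple bond.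

Two bonds form, the same two in both members: C4-C6 and S5-C7. No bond breaks as drawn.

The one group that is changed stands on C7, an atom that takes on a new bond, so it is attached directly to a reacting atom. Both groups join C7 through a methylene carbon. That methylene carries a methoxy oxygen in the methoxymethyl member and a methyl carbon in the ethyl member.

Each product is an isothiazole, a five-membered ring made of S5, N9, C4, C6 and C7. The fluorophenyl ring stands on C4, hydrogen on C6, and the changed group on C7, beside S5.

The geometries come from the gas phase for both media; the two barriers have the same kind of zero: the separated molecules; which barrier is the lower is said only for gaps over 1.0 kcal/mol; all barriers here are electronic energies from one level, B3LYP-D3(BJ)/def2-SVP.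

In the gas phase the calculation gives 5.5 kcal/mol for the methoxymethyl member and 7.5 kcal/mol for the ethyl member: the methoxymethyl member has the lower barrier, by 2.0 kcal/mol.

The barriers in a conductor-like polarizable continuum model of toluene are 6.7 kcal/mol for the methoxymethyl member and 8.7 kcal/mol for the ethyl member; the gap is 2.0 kcal/mol, and the lower barrier is the methoxymethyl member's.

With the change of medium the methoxymethyl member's barrier moves by +1.2 kcal/mol and the ethyl member's by +1.2 kcal/mol: taken as the ethyl member's barrier less the methoxymethyl member's, the gap is +2.0 kcal/mol before the change and after, the same to the tenth.

Over 312 counted pairs, made of 247 reactions of this class, the median size of a barrier's move is 1.2 kcal/mol, that of a gap's move 0.1 kcal/mol; 0.3 kcal/mol or less is the move of eight gaps in ten; where the gap is called in the gas phase, in 99 pairs, the order holds in the conductor-like model of toluene in 91, turns in none and is too close to call in 8; this pair is one of those counted.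

As for a further pair of this class, what the gap is in the gas phase serves as the estimate in the conductor-like model of toluene, and eight of ten stay within 0.3 kcal/mol of that; against a gap's 0.1 kcal/mol, a barrier's own median move is 1.2 kcal/mol: twice as much or more; none of these numbers says how accurate the continuum model is.

With 0.0 kcal/mol, the move of this pair's gap lies within the allowance of 0.3 kcal/mol; the methoxymethyl member has the lower barrier in the gas phase and in the conductor-like model of toluene alike: the order holds.

How often such an estimate holds was counted on some computed cases of the class; for further cases it may hold less often.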